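The forecaster could see the drawn structures, the list of bonds that change and the method to be used. It could see no energy, no distance and no geometry of the saddle point. The starting material is `C=CC(=O)C(N)C=C`, written with labels as `C=CC(=O)[CH:7]([CH:1]=C)[NH2:9]`. C7 carries four things: the acyl group, the amino nitrogen N9, the hydrogen H7 and the vinyl carbon C1. In this step C7-C1 breaks, C7-H7 breaks and C1-H7 forms. The vinyl group picks up H7 and leaves as `C=[CH2:1]`, and what remains is `C=CC(=O)[C-:7]=[NH2+:9]`, in which C7 keeps only the acyl group and N9. The three reacting atoms C7, H7 and C1 make a ring of three atoms at the saddle point.

The forecaster reasoned that H7 would have to slide across the very bond that is being cut, in a tight arrangement with poor overlap. It expected the amino group to steady the carbon left behind, and it expected this help to be too small to make the fragment comfortable. The forecaster argued that two single bonds would be given up for one new bond to hydrogen and some pi bonding, so the step should cost a great deal of energy. From that cost the forecaster inferred that the saddle point should lie close to the product side, with the carbon-carbon bond expected to be largely cut. It expected H7 to sit closer to its new carbon than to its old one. For the height of the climb the forecaster thought that the tight geometry would add to the cost of the products, and that the amino group would take away only part of it.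

Now the calculated geometry. In the starting material the calculation gives a C7-H7 distance of 1.11 Å at the reactant end of the path and a C7-C1 distance of 1.51 Å. At the saddle point the carbon-carbon contact comes out as a C7-C1 distance of 2.14 Å at the transition state. The new bond to hydrogen shows a C1-H7 distance of 1.27 Å. On this length, the forecast of 1.30 Å for C1-H7 is 0.03 Å longer than the calculated value and counts as a hit. The old bond to hydrogen shows a C7-H7 distance of 1.29 Å. On this length, the forecast of 1.50 Å for C7-H7 is 0.21 Å longer than the calculated value.

Next comes the question of how far each bond has come, and for that a convention is needed: the charges are IAO charges and the bond orders are of Wiberg's kind, in the IAO basis, at B3LYP-D3(BJ)/def2-SVP. By this count C1-H7 has made 50% of its change in bond order at the transition state, and C7-H7 has made 51% of its change in bond order. For the carbon-carbon bond, C7-C1 has made 64% of its change in bond order. The bond to nitrogen shows a C7-N9 bond order of 1.34. As an overall figure, on average the three forming and breaking bonds stand at 55% of their change in bond order. On the place of the saddle point along the path, the blind forecast that the transition state would be late does not hold: the saddle point is central.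

What is left is the energy. For the figures that come next, the level is M06-2X/def2-TZVP//B3LYP-D3(BJ)/def2-SVP in the gas phase and the energies are given in electronic energy, unless something else is named; a barrier is counted from the minimum at the reactant end of the path. Between its two ends the calculation gives the step a 48.3 kcal/mol reaction energy in electronic energy between the minima at the two ends of the path at M06-2X/def2-TZVP//B3LYP-D3(BJ)/def2-SVP in the gas phase. For the climb itself the calculation gives a barrier of 73.3 kcal/mol in electronic energy above the minimum at the reactant end of the path at M06-2X/def2-TZVP//B3LYP-D3(BJ)/def2-SVP in the gas phase. On this height, the blind forecast of 75.0 kcal/mol for the barrier in electronic energy above the minimum at the reactant end of the path at M06-2X/def2-TZVP//B3LYP-D3(BJ)/def2-SVP in the gas phase lies 1.7 kcal/mol over the calculated value and counts as a hit.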